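What happens to this four-membered ring, and what should I allow for on the barrier of a next step of its kind?

Begin with the groups on the drawing, `C[C@:5]1(c2cccc(C#N)c2)[CH:4]=[CH:6][O:8]1>>C/[C:5](c1cccc(C#N)c1)=[CH:4]/[CH:6]=[O:8]`. C5 carries a methyl group and a phenyl ring with a cyano group meta to the point of attachment, and it is the stereocentre of the reactant. C4 and C6 each carry one hydrogen, and O8 carries no group at all. As drawn, from left to right, this step is a four-electron ring opening of a 2H-oxete.

The ring of the reactant has four atoms: C5, C4, C6 and O8, with C4 and C6 joined by the double bond and O8 linking C6 back to C5. The bond that breaks is O8-C5, and the ring opens there. C4-C5 rises to a double bond, O8-C6 rises to a double bond, and C6-C4 drops to a single bond. What is new in the open-chain product is an aldehyde group at C6, with O8 as its oxygen, and an alkene between C4 and C5. As drawn, the aldehyde carbon C6 stands trans to the methyl group across that alkene, and C5 is no longer a stereocentre.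

Barriers from the reactant at its lowest located minimum, in electronic energy, in the gas phase, on geometries optimised at B3LYP-D3(BJ)/def2-SVP. Between B3LYP-D3(BJ)/def2-SVP and ωB97M-V/def2-TZVP this step's barrier moves by +4.4 kcal/mol: from 22.3 kcal/mol to 26.7 kcal/mol. For that change the class's median is +3.4 kcal/mol over 233 steps computed alike; eight of ten lie between +2.5 kcal/mol and +4.6 kcal/mol; this step lies inside that span. The barrier at ωB97M-V/def2-TZVP of a next step computed alike is estimated by its barrier at B3LYP-D3(BJ)/def2-SVP with the class's median added, give or take 1.2 kcal/mol: the sum lay that near in eight of ten or more of the steps counted. If nothing is added, this step's barrier at B3LYP-D3(BJ)/def2-SVP is 4.4 kcal/mol off the one at ωB97M-V/def2-TZVP; the sum with the median, 25.7 kcal/mol, is 1.0 kcal/mol off, within the allowance. This step is itself among the 233 steps counted.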